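The question: for the step `CCC(=O)c1ccc(/[N:3]=[CH:1]/[C:2](C)=[N+:8]=[N-:4])cc1>>CCC(=O)c1ccc(-[n:3]2[cH:1][c:2](C)[n:8][n:4]2)cc1`, how high is the barrier to closing the ring, and how far does that number differ from level to level of theory?

N3-N4 is the bond that has to be made, joining the imine nitrogen to the end nitrogen of the diazo group; as drawn, no bond is broken. C1-C2 rises to a double bond, and N3-C1 and C2-N8 each drop to a single bond. The product ring has five atoms: N3, C1, C2, N8 and N4. The methyl group stays on C2, and the benzene ring with its ketone side chain stays on N3. As drawn, from left to right, this step is a ring closure of an alpha-diazoimine to a 1,2,3-triazole.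

The saddle point and the minima on both sides were optimised at B3LYP-D3(BJ)/def2-SVP, and every other level named below is a single point on those geometries. How high is the barrier at the geometry's own level, and what is the reaction energy there? How far from those values does each single point stand?

What follows is electronic energy at B3LYP-D3(BJ)/def2-SVP in the gas phase wherever nothing else is named, with each barrier counted from the minimum at the reactant end of the path. For this ring closure, the calculation gives a barrier in electronic energy above the minimum at the reactant end of the path at B3LYP-D3(BJ)/def2-SVP in the gas phase that comes to 6.7 kcal/mol. The step comes with a reaction energy of -20.1 kcal/mol in electronic energy between the minima at the two ends of the path at B3LYP-D3(BJ)/def2-SVP in the gas phase.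

Two single points exchange the basis set alone. One of them returns a barrier in electronic energy above the minimum at the reactant end of the path at B3LYP-D3(BJ)/6-31G(d)//B3LYP-D3(BJ)/def2-SVP in the gas phase that comes to 6.5 kcal/mol, and the step there comes with a reaction energy of -20.6 kcal/mol in electronic energy between the minima at the two ends of the path at B3LYP-D3(BJ)/6-31G(d)//B3LYP-D3(BJ)/def2-SVP in the gas phase. In electronic energy in the gas phase, the change from B3LYP-D3(BJ)/def2-SVP to B3LYP-D3(BJ)/6-31G(d)//B3LYP-D3(BJ)/def2-SVP moves the barrier, counted from the minimum at the reactant end of the path, by 0.2 kcal/mol, which counts as about the same. The other returns a barrier in electronic energy above the minimum at the reactant end of the path at B3LYP-D3(BJ)/def2-TZVP//B3LYP-D3(BJ)/def2-SVP in the gas phase that comes to 8.0 kcal/mol, beside a reaction energy of -17.8 kcal/mol in electronic energy between the minima at the two ends of the path at B3LYP-D3(BJ)/def2-TZVP//B3LYP-D3(BJ)/def2-SVP in the gas phase. In electronic energy in the gas phase, the change from B3LYP-D3(BJ)/def2-SVP to B3LYP-D3(BJ)/def2-TZVP//B3LYP-D3(BJ)/def2-SVP raises the barrier, counted from the minimum at the reactant end of the path, by 1.3 kcal/mol.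

What do the three remaining levels give for this saddle point? One of them returns a barrier in electronic energy above the minimum at the reactant end of the path at PBE0-D3(BJ)/def2-SVP//B3LYP-D3(BJ)/def2-SVP in the gas phase that comes to 7.0 kcal/mol, beside a reaction energy of -25.8 kcal/mol in electronic energy between the minima at the two ends of the path at PBE0-D3(BJ)/def2-SVP//B3LYP-D3(BJ)/def2-SVP in the gas phase. In electronic energy in the gas phase, the change from B3LYP-D3(BJ)/def2-SVP to PBE0-D3(BJ)/def2-SVP//B3LYP-D3(BJ)/def2-SVP moves the barrier, counted from the minimum at the reactant end of the path, by 0.3 kcal/mol, which counts as about the same. Next in line stands a barrier in electronic energy above the minimum at the reactant end of the path at M06-2X/6-31G(d)//B3LYP-D3(BJ)/def2-SVP in the gas phase that comes to 9.8 kcal/mol, and the step there comes with a reaction energy of -25.2 kcal/mol in electronic energy between the minima at the two ends of the path at M06-2X/6-31G(d)//B3LYP-D3(BJ)/def2-SVP in the gas phase. In electronic energy in the gas phase, the change from B3LYP-D3(BJ)/def2-SVP to M06-2X/6-31G(d)//B3LYP-D3(BJ)/def2-SVP raises the barrier, counted from the minimum at the reactant end of the path, by 3.1 kcal/mol. The final single point returns a barrier in electronic energy above the minimum at the reactant end of the path at ωB97M-V/def2-TZVP//B3LYP-D3(BJ)/def2-SVP in the gas phase that comes to 9.1 kcal/mol, beside a reaction energy of -25.2 kcal/mol in electronic energy between the minima at the two ends of the path at ωB97M-V/def2-TZVP//B3LYP-D3(BJ)/def2-SVP in the gas phase. In electronic energy in the gas phase, the change from B3LYP-D3(BJ)/def2-SVP to ωB97M-V/def2-TZVP//B3LYP-D3(BJ)/def2-SVP raises the barrier, counted from the minimum at the reactant end of the path, by 2.3 kcal/mol.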